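The bonds to be made and broken in `COC(=O)C[C:4](=[O:9])[CH2:6][SiH3:1]>>COC(=O)C[C:4]([O:9][SiH3:1])=[CH2:6]` are Si1-O9, which forms, and Si1-C6, which breaks. As drawn, from left to right, this step is a 1,3-shift of a silyl group from carbon to oxygen. The drawn structures settle the remaining changes. C4-O9 drops to a single bond and C6-C4 rises to a double bond, which leaves C6 as a methylene end and O9 carrying the silicon. The ester group, joined to C4 through one methylene carbon, is drawn alike on both sides.

The saddle point and the minima on both sides were optimised at B3LYP-D3(BJ)/def2-SVP, and every other level discussed here is a single point on those geometries. Two questions are open. How high is the barrier to moving the silicon from C6 to O9, and how far does that number differ from one level to another? The discussion concerns this one saddle point and ranks none of the levels.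

The setting, unless another is named: electronic energy, B3LYP-D3(BJ)/def2-SVP, the gas phase, with a barrier measured from the reactant at its lowest located minimum. The geometry's own level yields a 34.4 kcal/mol barrier at B3LYP-D3(BJ)/def2-SVP in the gas phase, in electronic energy, above the reactant at its lowest located minimum. The first of the single points gives a 33.0 kcal/mol barrier at B3LYP/6-31G(d)//B3LYP-D3(BJ)/def2-SVP in the gas phase, in electronic energy, above the reactant at its lowest located minimum. Next in the series comes a 33.3 kcal/mol barrier at B3LYP/def2-SVP//B3LYP-D3(BJ)/def2-SVP in the gas phase, in electronic energy, above the reactant at its lowest located minimum. A further single point gives a 32.5 kcal/mol barrier at B3LYP-D3(BJ)/def2-TZVP//B3LYP-D3(BJ)/def2-SVP in the gas phase, in electronic energy, above the reactant at its lowest located minimum. With a different functional the calculation arrives at a 31.6 kcal/mol barrier at M06-2X/def2-TZVP//B3LYP-D3(BJ)/def2-SVP in the gas phase, in electronic energy, above the reactant at its lowest located minimum. The series closes with a 30.5 kcal/mol barrier at ωB97M-V/def2-TZVP//B3LYP-D3(BJ)/def2-SVP in the gas phase, in electronic energy, above the reactant at its lowest located minimum.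

What, then, separates the two ends of the step, `COC(=O)CC(=O)C[SiH3]` and `C=C(CC(=O)OC)O[SiH3]`? The geometry's own level yields a -4.5 kcal/mol reaction energy at B3LYP-D3(BJ)/def2-SVP in the gas phase, in electronic energy, between the reactant and the product, each at its lowest located minimum. The first single point gives a -3.8 kcal/mol reaction energy at B3LYP/6-31G(d)//B3LYP-D3(BJ)/def2-SVP in the gas phase, in electronic energy, between the reactant and the product, each at its lowest located minimum, and the next gives a -5.5 kcal/mol reaction energy at B3LYP/def2-SVP//B3LYP-D3(BJ)/def2-SVP in the gas phase, in electronic energy, between the reactant and the product, each at its lowest located minimum. The series continues with a -6.5 kcal/mol reaction energy at B3LYP-D3(BJ)/def2-TZVP//B3LYP-D3(BJ)/def2-SVP in the gas phase, in electronic energy, between the reactant and the product, each at its lowest located minimum. Then comes a -9.2 kcal/mol reaction energy at M06-2X/def2-TZVP//B3LYP-D3(BJ)/def2-SVP in the gas phase, in electronic energy, between the reactant and the product, each at its lowest located minimum, and the series closes with a -6.3 kcal/mol reaction energy at ωB97M-V/def2-TZVP//B3LYP-D3(BJ)/def2-SVP in the gas phase, in electronic energy, between the reactant and the product, each at its lowest located minimum.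

How large is each difference in the barrier, taken level by level in the same order? With B3LYP-D3(BJ)/def2-SVP as the reference, B3LYP/6-31G(d)//B3LYP-D3(BJ)/def2-SVP gives a barrier, counted from the reactant at its lowest located minimum, that is 1.4 kcal/mol lower, in electronic energy in the gas phase. For the next level with a stated shift, with B3LYP-D3(BJ)/def2-SVP as the reference, B3LYP-D3(BJ)/def2-TZVP//B3LYP-D3(BJ)/def2-SVP gives a barrier, counted from the reactant at its lowest located minimum, that is 1.9 kcal/mol lower, in electronic energy in the gas phase. The series goes on, and with B3LYP-D3(BJ)/def2-SVP as the reference, M06-2X/def2-TZVP//B3LYP-D3(BJ)/def2-SVP gives a barrier, counted from the reactant at its lowest located minimum, that is 2.8 kcal/mol lower, in electronic energy in the gas phase. For the remaining level, with B3LYP-D3(BJ)/def2-SVP as the reference, ωB97M-V/def2-TZVP//B3LYP-D3(BJ)/def2-SVP gives a barrier, counted from the reactant at its lowest located minimum, that is 3.9 kcal/mol lower, in electronic energy in the gas phase. One term of the geometry's own level can also be taken by itself: at B3LYP-D3(BJ)/def2-SVP, in electronic energy, the D3(BJ) dispersion term raises the barrier, counted from the reactant at its lowest located minimum, by 1.1 kcal/mol.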